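Which bonds have to be made and broken in `[CH2:1]=[N+:5]=[N-:4].C1COC([C:6]#[N:9])O1>>C1COC([C:6]2=[N:9][N:4]=[N:5][CH2:1]2)O1`? Two bonds form: C1-C6 and N4-N9. No bond breaks outright as drawn. C1-N5 drops to a single bond, and C6-N9 drops from a triple to a double bond. N5-N4 is drawn as a double bond on both sides of the arrow, so the drawing shows no change there.

What are the two molecules? `[CH2:1]=[N+:5]=[N-:4]` is diazomethane, a chain of three heavy atoms: C1 with its two hydrogens, N5 in the middle with a formal positive charge, and N4 at the end with a formal negative charge. `[N:9]#[C:6]C1OCCO1` is a nitrile: C6 is triply bonded to N9, and C6 is attached to a dioxolane ring, a five-membered ring of three carbons and two oxygens. As drawn, from left to right, this step is a 1,3-dipolar cycloaddition of a diazo compound to a nitrile.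

What stands at the reacting atoms? C1 bears two hydrogens, and N5 is its one other neighbour. N4 bears no substituent, and N5 is its one neighbour. N9 also bears no substituent, and its one neighbour is C6. C6 carries the one substituent among the reacting atoms: the ring carbon that lies between the two oxygens of the dioxolane. That ring carbon bears one hydrogen, and each of its two oxygens stands two bonds away from C6.

What does the product look like? In `C1COC([C:6]2=[N:9][N:4]=[N:5][CH2:1]2)O1` a new five-membered ring has closed, made of three nitrogens and two carbons: C1, C6, N9, N4 and N5. Going round it, C6-N9 is a double bond, N4-N9 a single bond, N5-N4 a double bond, C1-N5 a single bond and C1-C6 a single bond. C1 keeps its two hydrogens and now has C6 and N5 as neighbours. C6 keeps the dioxolane ring, which stands unchanged as drawn, and N9 and C1 are its neighbours in the new ring. The formal charges of the diazo group are gone from the drawing.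

What do the reacting atoms make at the saddle point? There C1, C6, N9, N4 and N5 form a ring of five atoms.

Energies are electronic, at B3LYP-D3(BJ)/def2-SVP in the gas phase, counted from the complex of the two partners; how far a bond has come means the share made of its change in Wiberg bond order between the path's two ends. 16.9 kcal/mol is the barrier, -10.4 kcal/mol the reaction energy. At the saddle point C1-C6 measures 1.98 Å (bond order 0.44) and N4-N9 measures 2.42 Å (bond order 0.24). On the mean the two forming bonds have come 33% of their way at the saddle point; the 53 steps of its class computed alike show a median of 33%, eight of ten between 28% and 37%: this step lies inside that span. Halved at the median of their reaction energies, -10.0 kcal/mol, these steps show a median of 31% at the saddle points of the more downhill half and of 36% in the other half: in this class the bonds have come less far at the saddle points of the more downhill steps; this step is of the more downhill half. Over 154 classes computed alike the classes' saddle points lie at a median of 26% in the most downhill third of the classes, by their median reaction energies (-108.0 kcal/mol to -35.0 kcal/mol), of 39% in the middle third and of 51% in the third at the uphill end (-10.0 kcal/mol to +38.3 kcal/mol); this step's class, at -10.0 kcal/mol, stands in the last third; for related steps textbooks know this direction, the more downhill the earlier the saddle point, as the Hammond postulate. Over the steps of this step's class the bond in C1-C6's place is the further along at the saddle point in 55 of every 100, the one in N4-N9's place in 0; in 45 the two are level or no call can be made; for this step no call can be made. On a next step of this step's class allow for 5 points to either side of the class's median: eight of ten or more of its steps lie within that; less far the more downhill that next step is.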